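What is the barrier of this step, and what becomes of its value as the kind of energy, the level of theory and the medium vary?

In `[CH:4]#[N+:3][NH-:8].c1cc(C[C:7]#[CH:1])co1>>c1cc(C[c:7]2[cH:4][n:3][nH:8][cH:1]2)co1`, the end atoms C4 and N8 of the left-hand molecule each carry one hydrogen and no other group, and N3 stands between them with a formal positive charge against the formal negative charge on N8. In the alkyne `[CH:1]#[C:7]Cc1ccoc1`, C1 carries a hydrogen, and C7 carries the methylene group that links the triple bond to the furan ring. Two bonds form, C4-C7 and N8-C1. The product holds a five-membered ring with two adjacent nitrogens, and the furan ring is the same on both sides.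

As drawn, from left to right, this step is a 1,3-dipolar cycloaddition of a nitrile imine to an alkyne.

The forecaster reasoned that the unsubstituted dipole should be a very reactive species. The forecaster judged the methylene substituent to be a weak electron-releasing group, and it expected a cost in bonding C4 to the substituted carbon C7. It thought the dipole carbon would rather meet the terminal carbon C1. For the reaction energy, the forecaster reasoned that the step trades a carbon-carbon pi bond and a high-energy dipole for two new sigma bonds and an aromatic ring, and it expected the furan ring to add no penalty.

One convention comes first: the level is ωB97M-V/def2-TZVP//B3LYP-D3(BJ)/def2-SVP in the gas phase, the energies are given in electronic energy and a barrier is counted from the separated molecules, unless something else is named. The calculation places the saddle point at a barrier of 9.5 kcal/mol in electronic energy above the separated molecules at ωB97M-V/def2-TZVP//B3LYP-D3(BJ)/def2-SVP in the gas phase. The blind forecast of 12.0 kcal/mol for the barrier in electronic energy above the separated molecules at ωB97M-V/def2-TZVP//B3LYP-D3(BJ)/def2-SVP in the gas phase was 2.5 kcal/mol too high.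

Now the kind of energy. The zero-point term brings a barrier of 10.6 kcal/mol in electronic energy with zero-point energy above the separated molecules at ωB97M-V/def2-TZVP//B3LYP-D3(BJ)/def2-SVP in the gas phase. The enthalpy of activation is the enthalpy of the saddle point minus that of the separated molecules, each being the electronic energy plus zero-point and thermal energy. Its value is a barrier of 10.1 kcal/mol in enthalpy above the separated molecules at ωB97M-V/def2-TZVP//B3LYP-D3(BJ)/def2-SVP in the gas phase. The next kind is free energy, with a barrier of 21.8 kcal/mol in free energy (harmonic, 1 atm) above the separated molecules at ωB97M-V/def2-TZVP//B3LYP-D3(BJ)/def2-SVP in the gas phase. The treatment of low modes then brings a barrier of 22.4 kcal/mol in free energy (low modes after Grimme, 1 atm) above the separated molecules at ωB97M-V/def2-TZVP//B3LYP-D3(BJ)/def2-SVP in the gas phase. The standard state comes next, with a barrier of 19.9 kcal/mol in free energy (harmonic, 1 M) above the separated molecules at ωB97M-V/def2-TZVP//B3LYP-D3(BJ)/def2-SVP in the gas phase. Both changes in one number make a barrier of 20.5 kcal/mol in free energy (low modes after Grimme, 1 M) above the separated molecules at ωB97M-V/def2-TZVP//B3LYP-D3(BJ)/def2-SVP in the gas phase.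

The level of theory is the next question. The barrier in electronic energy above the separated molecules in the gas phase, always with the saddle point and the minima on both sides as optimised at B3LYP-D3(BJ)/def2-SVP, comes to 6.6 kcal/mol at B3LYP-D3(BJ)/def2-SVP, 8.7 kcal/mol at B3LYP-D3(BJ)/def2-TZVP, 5.9 kcal/mol at PBE0-D3(BJ)/def2-SVP, 9.7 kcal/mol at ωB97X-D/6-311+G(d,p) and 9.5 kcal/mol at ωB97M-V/def2-TZVP. Set against the level of the geometry, from B3LYP-D3(BJ)/def2-SVP to B3LYP-D3(BJ)/def2-TZVP//B3LYP-D3(BJ)/def2-SVP the barrier, counted from the separated molecules, rises by 2.1 kcal/mol; both barriers are in electronic energy in the gas phase. In the same comparison, from B3LYP-D3(BJ)/def2-SVP to ωB97X-D/6-311+G(d,p)//B3LYP-D3(BJ)/def2-SVP the barrier, counted from the separated molecules, rises by 3.1 kcal/mol; both barriers are in electronic energy in the gas phase. Likewise, from B3LYP-D3(BJ)/def2-SVP to PBE0-D3(BJ)/def2-SVP//B3LYP-D3(BJ)/def2-SVP the barrier, counted from the separated molecules, moves by 0.7 kcal/mol: the two values count as about the same; both barriers are in electronic energy in the gas phase.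

The medium comes last. For acetonitrile, at B3LYP-D3(BJ)/def2-SVP, in electronic energy, a conductor-like polarizable continuum model of acetonitrile in place of the gas phase raises the barrier, counted from the separated molecules, by 2.5 kcal/mol. With the second model, at B3LYP-D3(BJ)/def2-SVP, in electronic energy, the SMD (solvation model based on density) continuum model of acetonitrile in place of the gas phase raises the barrier, counted from the separated molecules, by 1.6 kcal/mol. For toluene, at B3LYP-D3(BJ)/def2-SVP, in electronic energy, a conductor-like polarizable continuum model of toluene in place of the gas phase raises the barrier, counted from the separated molecules, by 1.4 kcal/mol. With its second model, at B3LYP-D3(BJ)/def2-SVP, in electronic energy, the SMD (solvation model based on density) continuum model of toluene in place of the gas phase moves the barrier, counted from the separated molecules, by 0.7 kcal/mol: the two values count as about the same.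

The step leads to the product. The path delivers a -104.8 kcal/mol reaction energy in electronic energy between the minima at the two ends of the path at ωB97M-V/def2-TZVP//B3LYP-D3(BJ)/def2-SVP in the gas phase. The geometry's own level shows a -101.8 kcal/mol reaction energy in electronic energy between the minima at the two ends of the path at B3LYP-D3(BJ)/def2-SVP in the gas phase. The calculation also has a -110.9 kcal/mol reaction energy in electronic energy between the separate, relaxed molecules of the two sides at ωB97M-V/def2-TZVP//B3LYP-D3(BJ)/def2-SVP in the gas phase. The blind forecast of -93.0 kcal/mol for the reaction energy in electronic energy between the separate, relaxed molecules of the two sides at ωB97M-V/def2-TZVP//B3LYP-D3(BJ)/def2-SVP in the gas phase was 17.9 kcal/mol too high.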